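Which bonds have to be made and broken in `C[C@H:9]1[CH:5]=[C:8](C(F)(F)F)[CH2:1][S:4]1(=O)=O>>C/[CH:9]=[CH:5]\[C:8](C(F)(F)F)=[CH2:1].O=[S:4]=O`, and how does the barrier of this step depend on the calculation?

C9-S4 and C1-S4 break, C9-C5 and C8-C1 each rise to a double bond, and C5-C8 drops to a single bond. The step drawn here, read from left to right, is a cheletropic loss of sulfur dioxide from a 3-sulfolene to a diene.

The reactant is `C[C@H:9]1[CH:5]=[C:8](C(F)(F)F)[CH2:1][S:4]1(=O)=O`, a five-membered ring made of C9, C5, C8, C1 and S4. The sulfur atom S4 stands in the ring between C9 and C1 and carries two oxygen atoms, each drawn with a double bond. C9 is the stereocentre of the molecule: besides its ring bonds to S4 and C5, it bears a methyl group and a hydrogen. C5 bears one hydrogen and is joined to C8 by the double bond of the ring. C8 bears the trifluoromethyl group. C1 is a methylene carbon that links C8 to S4.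

S4 departs with both of its oxygen atoms as sulfur dioxide, `O=S=O`. The four ring carbons remain as an open chain, the diene `C/[CH:9]=[CH:5]\[C:8](C(F)(F)F)=[CH2:1]`. C1 is now a methylene end, and C9 is now the other end of the diene, bearing its methyl group and one hydrogen, with its stereocentre gone. The trifluoromethyl group stays on C8, an inner carbon of the diene. As drawn, the methyl group on C9 and C8 on C5 stand cis across their double bond.

Electronic energies in the gas phase, barriers from the reactant at its lowest located minimum; both levels on geometries from B3LYP-D3(BJ)/def2-SVP.

This step's barrier reads 24.0 kcal/mol at B3LYP-D3(BJ)/def2-SVP and 29.5 kcal/mol at B3LYP-D3(BJ)/def2-TZVP, a move by +5.5 kcal/mol. The 477 steps of its class computed alike show +5.2 kcal/mol in the median for that change, eight of ten between +3.7 kcal/mol and +6.3 kcal/mol: this step lies inside that span. What to allow for on a next step of this class computed alike: 1.5 kcal/mol around the barrier at B3LYP-D3(BJ)/def2-SVP with the class's median added, as in eight of ten or more of these steps. For this step the sum is 29.2 kcal/mol and the barrier at B3LYP-D3(BJ)/def2-TZVP 29.5 kcal/mol: 0.3 kcal/mol apart, within the allowance. With the geometries unchanged, a better level, ωB97M-V/def2-TZVP, gives this step a barrier of 38.7 kcal/mol.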